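The forecaster had the two drawn structures, the list of bonds that change, and the method to be used. It had no geometry, no energy and no bond order. The whole step is `[CH2:6]=[CH2:1].C[CH2:4][CH2:9]N>>[CH3:1][CH3:6].C/[CH:4]=[CH:9]\N`. Read off the drawing, partner A is `C[CH2:4][CH2:9]N`, which bears H9, C4, H4 and C9, and partner B is `[CH2:6]=[CH2:1]`, which bears C1 and C6. Two hydrogens leave neighbouring carbons of partner A and land on the two carbons of partner B. C9-H9 breaks and C4-H4 breaks, while C1-H9 forms and C6-H4 forms. The amino group sits on C9 and a methyl group sits on C4. The products are `CC` and `C/C=C\N`. The six reacting atoms make up a ring of six at the transition state.

From that alone the forecaster reasoned that a transfer of this kind would be costly, because two strong bonds to hydrogen would have to stretch before the new double bond gave anything back. It thought that the lone pair of the amino group should help at C9, so that C9-H9 would be the more willing of the two breaking bonds. The forecaster argued that the same help should steady the double bond being made, and that this would take something off the barrier. It reasoned that C4 would get no such help from its methyl group, so the second hydrogen was expected to stay expensive. The forecaster judged that the two sides should lie close in energy, and it inferred that the transition state would then be central. At that point it expected C6-H4 to be still long, and it expected C9-H9 to be already stretched.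

Now to the optimised saddle point, starting with the geometry. The bond next to the amino group starts as C9-H9 at 1.11 Å at the reactant end of the path, and the saddle point has C9-H9 at 1.45 Å at the transition state. On this breaking bond, the forecast of 1.38 Å for C9-H9 came out 0.07 Å too short, which counts as a hit. Its neighbour on partner A starts as C4-H4 at 1.11 Å at the reactant end of the path, and C4-H4 at the transition state, 1.27 Å, is shorter than C9-H9, 1.45 Å. On the side of partner B the calculation finds C1-H9 at 1.31 Å at the transition state and C6-H4 at 1.52 Å. The forecast of 1.45 Å for C6-H4 came out 0.07 Å too short, which counts as a hit.

Lengths are one measure of how things stand at the saddle point; bond orders are another. For what comes next, bond orders are Wiberg bond orders in the IAO basis and charges are IAO charges, at B3LYP-D3(BJ)/def2-SVP. Among the two new bonds, the bond order of C1-H9 at the transition state, 0.54, is larger than that of C6-H4, 0.35. Among the two old ones, the bond order of C4-H4 at the transition state, 0.59, is larger than that of C9-H9, 0.41. The carbon skeletons show C9-C4 with a bond order of 1.23 at the transition state and C1-C6 with a bond order of 1.36. Over the whole set, the four forming and breaking bonds have made 47% of their change in bond order on average. As to where on the path the saddle point lies, the blind forecast that the transition state would be central holds: this is a central transition state.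

A look at where the electrons go: partner A has given up 0.19 e of charge at the transition state. The orbital energies of the separate molecules can be set beside this, where the gap from the HOMO of partner A to the LUMO of partner B at B3LYP-D3(BJ)/def2-SVP, 6.4 eV, is smaller than the gap from the HOMO of partner B to the LUMO of partner A at B3LYP-D3(BJ)/def2-SVP, 8.9 eV.

What remains is the price. A word on conventions: energies are given in electronic energy at ωB97M-V/def2-TZVP//B3LYP-D3(BJ)/def2-SVP in the gas phase, unless something else is named, and a barrier is counted from the separated molecules. The balance between the two sides is a reaction energy of -9.4 kcal/mol in electronic energy between the separate, relaxed molecules of the two sides at ωB97M-V/def2-TZVP//B3LYP-D3(BJ)/def2-SVP in the gas phase. At this level the step runs further downhill than the forecaster expected when it judged the two sides close in energy. Splitting the climb into parts, the 46.6 kcal/mol of electronic energy to distort partner A, the 14.8 kcal/mol of electronic energy to distort partner B and the electronic interaction energy of -22.8 kcal/mol between them add up to the barrier of 38.6 kcal/mol in electronic energy above the separated molecules at B3LYP-D3(BJ)/def2-SVP in the gas phase. The height itself depends on the method: with the saddle point and the minima on both sides kept as optimised at B3LYP-D3(BJ)/def2-SVP, the barrier in electronic energy above the separated molecules in the gas phase comes to 38.6 kcal/mol at B3LYP-D3(BJ)/def2-SVP, 47.6 kcal/mol at M06-2X/def2-TZVP and 48.8 kcal/mol at ωB97M-V/def2-TZVP. For the barrier, the blind forecast of 48.0 kcal/mol for the barrier in electronic energy above the separated molecules at ωB97M-V/def2-TZVP//B3LYP-D3(BJ)/def2-SVP in the gas phase came out 0.8 kcal/mol too low, which counts as a hit.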